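A bench chemist gets this drawing: `c1(Cl)ccc(cc1)-c1n[nH]c(c1-c1ncncc1)C1CC[N:5](C(C)(CO)C)CC1.C[CH2:8][Br:4]>>CC(C)(CO)[N@+:5]1([CH2:8]C)CC[C@@H](c2[nH]nc(-c3ccc(Cl)cc3)c2-c2ccncn2)CC1.[Br-:4]`. At first sight the forecaster pictured N5 attacking C8 from the side opposite the bromine. As drawn, the step is a halide displacement at carbon by a tertiary amine.

The substrate is built on a saturated six-membered ring. N5 is the ring nitrogen, and it bears a carbon carrying two methyl groups and a hydroxymethyl group. A second, five-membered ring with two adjacent nitrogens hangs on the saturated ring, and it carries a chlorophenyl group and a pyrimidine ring. In the bromoethane, C8 is the methylene carbon, bonded to Br4 and to a methyl group. N5-C8 forms and C8-Br4 breaks, giving a positively charged nitrogen and bromide.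

The forecaster reasoned that two neutral molecules must take on ion-pair character at the saddle point. That cost was expected to place the saddle point toward the product side, with the carbon-bromine bond stretched and the new bond advanced. The forecaster argued that the methyl group on C8 should raise the barrier. The tertiary alkyl group on N5 should raise it more, and it should keep the forming bond longer than in a simple amine. The forecaster thought the hydroxyl group could turn its hydrogen toward the departing bromine and help it leave. That contact should leave the carbon-bromine distance as long as before. The forecaster reasoned that the large substrate would also offer some attraction and steady the separating charges. From these effects the forecaster guessed one barrier and one length for each changing bond.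

A neural network potential named OrbMol v2 yielded geometries and energies. Barriers start from the separate molecules, in gas-phase electronic energy, save where noted.

The first thing a chemist asks is how high the step stands. The step costs a barrier of 25.2 kcal/mol. The blind forecast of 22.0 kcal/mol for the barrier lies 3.2 kcal/mol under the calculated value. The path started from a single starting conformer.

Now the shape of the transition state. For the three reacting atoms, the computation finds N5-C8-Br4 at 156° at the saddle point. Bond orders (Wiberg) and charges are those of GFN2-xTB. The changing bonds carry N5-C8 with a bond order of 0.36 in the transition structure and C8-Br4 with a bond order of 0.50.

Next come the distances. For the new bond, the optimised structures have an N5-C8 separation of 1.53 Å at the path's product end and an N5-C8 distance of 2.04 Å at the saddle. The forecast of 2.08 Å for N5-C8 is 0.04 Å longer than the calculated value. The bond that breaks shows C8-Br4 of length 1.96 Å at the path's start and a C8-Br4 distance of 2.58 Å at the saddle. The guess of 2.56 Å for C8-Br4 is 0.02 Å shorter than the calculated value. The potential approximates ωB97M-V with def2-TZVPD.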